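At the transition state of this step, what joins the two molecules: one of the new bonds, or both?

The reaction as drawn is `C1N(C([CH:1]=[CH2:7])=O)[C@@H](CC1)C(=O)Nc1c(cc2c(c(ncn2)Nc2cc(c(cc2)F)Cl)c1)OC.C1CCCC([C:4]#[N+:8][O-:9])C1>>c12ncnc(c2cc(c(OC)c1)NC(=O)[C@H]1N(C([C@H:1]2[CH2:7][C:4](=[N:8][O:9]2)C2CCCCC2)=O)CCC1)Nc1cc(Cl)c(F)cc1`.

The reaction is a cycloaddition of a nitrile oxide to a terminal alkene.

Which bonds have to form, and what sits on the reacting atoms? Two bonds form, C7-C4 and C1-O9. C7 is the terminal methylene carbon of the alkene. C1 is the other alkene carbon and carries the amide carbonyl group of the substrate, whose nitrogen belongs to a pyrrolidine ring. On the other partner, C4 bears the cyclohexyl ring, and N8, with its formal positive charge, stands between C4 and O9, which has the formal negative charge.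

What else differs between the two sides as drawn? C7-C1 turns into a single bond, and C4-N8 is drawn triple in the reactant and double in the product. The product holds a new five-membered ring. The source of the structures and energies is the neural network potential OrbMol v2. The potential imitates ωB97M-V/def2-TZVPD. Geometries and energies both carry a correction from a small network trained on like steps at the potential's target DFT level.

How close have the two pairs of atoms come at the saddle point? The computed structure has lengths of 2.14 Å for C7-C4 and 2.27 Å for C1-O9 at the transition state. Next to these stand C7-C4 at 1.51 Å at the path's product end and C1-O9 at 1.44 Å at the product end.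

How much bonding do those distances carry? Here, the charges and the Wiberg bond orders are from GFN2-xTB. The computation finds a C7-C4 bond order of 0.29 at the saddle point and a C1-O9 bond order of 0.18.

And the bonds that lose order? The saddle point holds a C7-C1 bond order of 1.64, a C4-N8 bond order of 2.10 and an N8-O9 bond order of 1.36.

What remains is the energy of the step.

Throughout, the zero is the separate molecules, in gas-phase electronic energy.

How high is the saddle point? The calculation yields a barrier of 3.8 kcal/mol. A single initial conformer underlies the barrier.

Where does the step finish? The computed result is an energy change of -54.0 kcal/mol between the separated, relaxed molecules of the two sides.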